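The forecaster thought of a shuttle at first sight. It had this drawing in view: `CC(C)(C)O[C@@:8](Oc1ccccc1)([N@H+:10](Cc1cc[nH]n1)C[C@H]1O[C@@H](n2cnc3c(N)ncnc32)[C@H](O)[C@@H]1O)[O-:11].[c:2]1(=[O:5])cccc[nH:1]1>>[OH:11][C@@:8]([N:10](C[C@H]1O[C@H]([C@@H]([C@@H]1O)O)n1cnc2c(ncnc12)N)Cc1cc[nH]n1)(Oc1ccccc1)OC(C)(C)C.c1cc[c:2]([n:1]c1)[OH:5]`. The change drawn is a proton relay by way of 2-pyridone which converts a zwitterionic tetrahedral adduct into the neutral form.

What do the structures show? On the left, C8 bears the tert-butoxy group, the phenoxy group, O11 with its negative charge and N10 with its positive charge. N10 also bears H10, a pyrazolylmethyl group and a methylene of the adenosine unit. In the pyridone, N1 bears H1 and C2 bears O5. Two bonds form, O11-H1 and H10-O5, and two break, N10-H10 and N1-H1. In the products O11 carries the former H1, N10 is a neutral amine nitrogen, O5 carries the former H10, and N1 bears no hydrogen.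

How hard did the forecaster expect the step to be? The forecaster reasoned that charge separation in the gas phase would make the reactant a very high-energy arrangement. The tert-butoxy and phenoxy groups should soften this only slightly. It expected O11 to be a strong base and N10 to be unusually acidic on a carbon bearing three oxygens. Both transfers should be strongly downhill. Neutralising the charges should count for more than the small stabilisation given up by the pyridone ring. The forecaster concluded that the barrier would be only the cost of pressing the weak contacts together in a tightly bound pair.

How far did it expect each hydrogen to move? The forecaster argued that the strongly basic O11 would pull H1 first. It expected N1-H1 to be stretched at the saddle point. H10 should stay mainly on N10, in close contact with O5.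

How high does the step stand? The origin of the geometries and energies is the neural network potential OrbMol v2. Barriers count from the minimum at the start of the path, in gas-phase electronic energy; at the start of the path the molecules form a single complex. The calculation shows a reaction energy of 0.5 kcal/mol, from one end of the path to the other, with the products still together as one complex. At this level, from complex to complex, the guess that both transfers would be strongly downhill did not hold. The climb comes out as a 6.7 kcal/mol barrier. The blind guess of 2.5 kcal/mol for the barrier lay 4.2 kcal/mol too low. Only one starting conformer and arrangement of the partners was followed.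

What bonding does the saddle point carry? GFN2-xTB supplied the bond orders, of Wiberg's kind. Around H1 the saddle point has an N1-H1 bond order of 0.20 at the saddle point and an O11-H1 bond order of 0.65. Around H10 it has an N10-H10 bond order of 0.59 and an H10-O5 bond order of 0.30. The optimised structure also has a C8-O11 bond order of 1.09 and an O5-C2 bond order of 1.32.

Where does H1 stand? The product side has O11-H1 at 0.99 Å at the path's product end, and the saddle point has an O11-H1 distance of 1.06 Å at the saddle point. The reactant side has an N1-H1 separation of 1.04 Å at the reactant end of the path, and the computed saddle point has N1-H1 measuring 1.52 Å in the transition structure. The forecast of 1.20 Å for N1-H1 proved 0.32 Å too short.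

And H10? The reactant side has an N10-H10 length of 1.04 Å at the reactant end, and the saddle point has N10-H10 at 1.16 Å at the saddle. The product side has H10-O5 measuring 1.00 Å in the path's last minimum, and the saddle point has an H10-O5 length of 1.36 Å at the saddle. The forecast of 1.50 Å for H10-O5 was 0.14 Å too long. The potential was fitted to ωB97M-V with def2-TZVPD. To agree with DFT on similar steps, the energy of the saddle point was lowered by three tenths of a kcal/mol. Zero-point energy is not part of the electronic energies, and a hydrogen moves in this step.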